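How does the step `CCC[C:5]#[N+:9][S-:3].FC(F)[C:6]#[CH:7]>>CCC[c:5]1[n:9][s:3][c:6](C(F)F)[cH:7]1` run, which bonds change, and how high is its barrier?

A propyl group sits on C5, which is joined to N9, and N9 carries S3 at the end of the chain. A difluoromethyl group sits on C6, while C7 carries a hydrogen. Partner A is `CCC[C:5]#[N+:9][S-:3]`, which bears S3, C5 and N9, and partner B is `[CH:7]#[C:6]C(F)F`, which bears C6 and C7. The step drawn here, read from left to right, is a 1,3-dipolar cycloaddition of a nitrile sulfide to an alkyne.

The labels show what has to change. Two bonds form, C5-C7 and S3-C6. C5-N9 and C7-C6 are triple bonds as drawn in the reactants and ring bonds in the product. The product is drawn with a five-membered ring. Bond orders are Wiberg bond orders in the IAO basis and charges are IAO charges, at B3LYP-D3(BJ)/def2-SVP.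

From these structures the forecaster reasoned that the sulfur end of the nitrile sulfide would donate into the empty orbital of the alkyne. The difluoromethyl group on C6 should lower that orbital and bring the barrier down. The forecaster expected the main cost to be the organising of two molecules. From this the forecaster guessed a figure for the barrier. The forecaster reasoned that the contact between C5 and C7 would be short, since it would join two small atoms. The forecaster expected S3-C6 to stay the longer contact because of the larger radius and more diffuse orbitals of sulfur. The forecaster also expected an asynchronous transition state, with C5-C7 further along than S3-C6.

What does the calculation make of the geometry? The optimised transition state has 2.31 Å for C5-C7 and 2.76 Å for S3-C6 at the transition state. For C5-C7, the forecast of 2.20 Å for C5-C7 was 0.11 Å too short, which counts as a hit. The forecast of 2.55 Å for S3-C6 was 0.21 Å too short. The ring of the product then has a C5-C7 distance of 1.43 Å at the product end of the path and an S3-C6 distance of 1.73 Å.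

How far have the two new bonds come at the saddle point? The calculation gives C5-C7 with a bond order of 0.22 at the transition state and S3-C6 with a bond order of 0.20. The other two bonds appear here as C5-N9 with a bond order of 2.23 and C7-C6 with a bond order of 2.63. As for progress, C5-C7 stands at 18% of its change in bond order, and S3-C6 stands at 17% of its change in bond order. The balance between the forming bonds comes out as a synchronicity of 0.97 at the transition state. The blind forecast that C5-C7 would be further along than S3-C6 at the transition state does not hold: at the transition state, C5-C7 and S3-C6 are about equally far along. The two forming bonds have made 17% of their change in bond order on average at the transition state, and the transition state is early. The path has a single stage.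

Now the energies. What follows is free energy (low modes after Grimme, 1 M) at B3LYP-D3(BJ)/def2-TZVP on geometries from B3LYP-D3(BJ)/def2-SVP in the gas phase wherever nothing else is named, with each barrier counted from the complex of the two partners.

What does it cost to bend each partner into shape? The electronic distortion energy of partner B at B3LYP-D3(BJ)/def2-SVP in the gas phase, 7.0 kcal/mol, is smaller than that of partner A, 11.1 kcal/mol. Against this bending cost stands an electronic interaction energy of -14.0 kcal/mol between the two distorted partners at the transition state at B3LYP-D3(BJ)/def2-SVP in the gas phase.

How high is the step itself? The calculation puts it at a barrier of 13.9 kcal/mol in free energy (low modes after Grimme, 1 M) above the complex of the two partners at B3LYP-D3(BJ)/def2-TZVP//B3LYP-D3(BJ)/def2-SVP in the gas phase. The blind forecast of 15.0 kcal/mol for the barrier in free energy (low modes after Grimme, 1 M) above the complex of the two partners at B3LYP-D3(BJ)/def2-TZVP//B3LYP-D3(BJ)/def2-SVP in the gas phase was 1.1 kcal/mol too high, which counts as a hit.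

Where does the step end? The isothiazole ring closes with a -68.3 kcal/mol reaction energy in free energy (low modes after Grimme, 1 M) between the minima at the two ends of the path at B3LYP-D3(BJ)/def2-TZVP//B3LYP-D3(BJ)/def2-SVP in the gas phase.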